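`CC(C)[C:6]#[N+:5][O-:4].CC[C:2]#[C:1]C>>CC[c:2]1[c:6](C(C)C)[n:5][o:4][c:1]1C`

`CC(C)[C:6]#[N+:5][O-:4].CS[C:2]#[C:1]C>>CS[c:2]1[c:6](C(C)C)[n:5][o:4][c:1]1C`

The two reactions shown share their class: either one, taken from left to right as drawn, is a 1,3-dipolar cycloaddition of a nitrile oxide to an alkyne.

The ethyl member carries an ethyl group on C2, and the methylthio member carries a methylthio group there, joined to C2 through sulfur; this is the one change between the two. On the left-hand side of each reaction stand two separate molecules: the nitrile oxide, with its chain of C6, N5 and O4 and an isopropyl group on C6, and the alkyne, whose triple bond joins C2 to C1 and whose C1 bears a methyl group. N5 has a formal positive charge and O4 a formal negative charge. The right-hand side of each reaction is one uncharged molecule with a ring of five atoms: C1, C2, C6, N5 and O4. Two bonds are new there, C6-C2 and O4-C1, and they close the ring. C6-N5 and C2-C1, each drawn triple on the left-hand side, are double bonds of the ring on the right-hand side. The changed group stands on C2 on both sides: on an alkyne carbon on the left-hand side, on a ring carbon on the right-hand side. It sits directly on an atom whose bonds change, at one end of the new bond C6-C2.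

The four numbers rest on the structures optimised at B3LYP-D3(BJ)/def2-SVP, on which the harmonic frequencies are computed at the same level; lower means more negative or less positive, and a lower member is named only where the two differ by more than 1.0 kcal/mol; the reaction energies compared come from the single level B3LYP-D3(BJ)/def2-SVP, for the gas phase; a reaction energy is, for both members, the difference between the separate, relaxed molecules of the two sides, left-hand side subtracted from right-hand side; free energy is meant at 298.15 K, with each molecule as an ideal gas at 1 atm; two molecules end as one in both reactions: translation and rotation are given up for vibration, a loss of entropy that the free energy counts and the electronic energy does not. In electronic energy, -79.6 kcal/mol is computed as the reaction energy of the ethyl member, -81.9 kcal/mol as that of the methylthio member; the methylthio member's reaction energy is the lower of the two, by 2.3 kcal/mol. In free energy the reaction energy of the ethyl member is -58.9 kcal/mol and that of the methylthio member -63.2 kcal/mol: the methylthio member is lower in reaction energy by 4.3 kcal/mol. The methylthio member's reaction energy less the ethyl member's equals the energy of an exchange on paper, in which the methylthio member's reaction runs forwards and the ethyl member's backwards. As the kind of energy changes, the ethyl member's reaction energy shifts by +20.7 kcal/mol, the methylthio member's by +18.7 kcal/mol: the difference goes from -2.3 kcal/mol to -4.3 kcal/mol, a change of 2.0 kcal/mol. For this class the count runs over 245 pairs, which draw on 172 reactions: signs aside, the median is 17.8 kcal/mol for a reaction energy's shift and 0.7 kcal/mol for a difference's change, and 1.3 kcal/mol bounds the change in eight pairs out of ten; a lower member is named in electronic energy in 156 pairs; in free energy that member stays lower in 143, gives way in none, and the call is too close in 13; the pairs counted for the class include this pair. On a further pair from this class, take the difference as it stands in electronic energy and use that value in free energy: eight pairs out of ten stay within 1.3 kcal/mol; in 143 of the 156 ranked pairs the lower member stays the same; for a single reaction energy the median shift is 17.8 kcal/mol: at least twice a difference's 0.7 kcal/mol; what is measured is the change of the kind of energy, not the error of the harmonic treatment. This pair: a change of 2.0 kcal/mol in the difference, outside the 1.3 kcal/mol that covers eight pairs in ten; in electronic energy as in free energy, the lower reaction energy belongs to the methylthio member.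

How often such an estimate holds was counted on some computed cases of the class; for further cases it may hold less often.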